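Two reactions as drawn, the vinyl member `C=C/[CH:1]=[N+:5](/C)[CH2-:7].CC[C:8]#[CH:9]>>C=C[C@@H:1]1[N:5](C)[CH2:7][CH:9]=[C:8]1CC` and the acetyl member `C/[N+:5]([CH2-:7])=[CH:1]/[C:10](C)=[O:3].CC[C:8]#[CH:9]>>CC[C:8]1=[CH:9][CH2:7][N:5](C)[C@@H:1]1[C:10](C)=[O:3]`.

The two reactions shown share their class: either one, taken from left to right as drawn, is a 1,3-dipolar cycloaddition of an azomethine ylide to an alkyne.

Both reactions start from the same alkyne, with its ethyl group on C8 and a hydrogen on C9, and from the same ylide skeleton: C1 is double-bonded to N5, which carries a methyl group and the methylene end C7. On the left-hand side of each reaction stand these two separate molecules, with a formal plus charge on N5 and a formal minus charge on C7. On the right-hand side stands one neutral molecule, built around a five-membered ring of C1, N5, C7, C9 and C8. For both members, that ring comes from two new bonds: C1-C8 forms and C7-C9 forms. No bond is lost outright. C1-N5, double on the left-hand side, is a single bond on the right-hand side, and C8-C9, triple on the left-hand side, is a double bond in the ring. The one group changed is the one on C1: the vinyl member has a vinyl group there, and the acetyl member has an acetyl group, joined through its carbonyl carbon C10. On both sides of each reaction that group sits directly on C1, an atom whose bonds change; on the right-hand side, C1 is the ring carbon between N5 and C8.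

The reaction energies compared are electronic ones, for the gas phase; which member has the lower, that is the more negative, reaction energy is said only for differences above 1.0 kcal/mol; structures are not part of the comparison: reactants and products are those optimised at B3LYP-D3(BJ)/def2-SVP for both levels; either member's reaction energy is a difference between the separate, relaxed molecules of the two sides: right-hand side less left-hand side.

Taken at B3LYP-D3(BJ)/def2-SVP, the reaction energy is -77.3 kcal/mol in the vinyl member's case and -69.4 kcal/mol in the acetyl member's: a difference of 7.9 kcal/mol, and the vinyl member lies lower.

At B3LYP-D3(BJ)/def2-TZVP, -69.7 kcal/mol is computed as the reaction energy of the vinyl member, -61.2 kcal/mol as that of the acetyl member: a difference of 8.5 kcal/mol, and the vinyl member lies lower.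

The difference, the acetyl member's reaction energy less the vinyl member's, is what a formal exchange would cost or give: the acetyl member's reaction forwards together with the vinyl member's backwards.

The vinyl member's reaction energy shifts by +7.6 kcal/mol between B3LYP-D3(BJ)/def2-SVP and B3LYP-D3(BJ)/def2-TZVP; the acetyl member's shifts by +8.2 kcal/mol; the difference reads +7.9 kcal/mol at B3LYP-D3(BJ)/def2-SVP and +8.5 kcal/mol at B3LYP-D3(BJ)/def2-TZVP and so changes by 0.6 kcal/mol.

For this class the count runs over 545 pairs, which draw on 374 reactions: the median shift of a reaction energy is 7.3 kcal/mol in size, the median change of a difference 0.5 kcal/mol; eight in ten differences change by 0.9 kcal/mol or less; of 468 pairs with a lower member at B3LYP-D3(BJ)/def2-SVP, that member is still the lower at B3LYP-D3(BJ)/def2-TZVP in 448, the other one in none, and the call is too close in 20; this pair was itself counted.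

If the pair is a new one of this class, take the difference at B3LYP-D3(BJ)/def2-TZVP to be its value at B3LYP-D3(BJ)/def2-SVP: within 0.9 kcal/mol of that value eight times out of ten; of the 468 ranked pairs the ranking survives in 448; single reaction energies are shifted at least twice as much, 7.3 kcal/mol against 0.5 kcal/mol in the median; whether either level is right in itself, these counts do not say.

The rule, applied to this pair, misses by 0.6 kcal/mol, within the 0.9 kcal/mol allowed; the ranking is the same both times: the vinyl member lies lower at B3LYP-D3(BJ)/def2-SVP and at B3LYP-D3(BJ)/def2-TZVP.

How often such an estimate holds was counted on some computed cases of the class; for further cases it may hold less often.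

With the geometries unchanged, a better level, ωB97M-V/def2-TZVP, gives reaction energies of -82.0 kcal/mol for the vinyl member and -71.4 kcal/mol for the acetyl member.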